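Which bonds change in the step `C[C:8]1(C)[C:3](=O)[CH:5]=[CH:2][NH:4]1>>C[C:8]1(C)[CH:2]([CH:5]=[C:3]=O)[NH:4]1`, and what does its barrier come to? C8 carries two methyl groups and is bonded to the carbonyl carbon C3 and to N4, which bears a hydrogen. This step is classed by the bonds that change in it: a carbon-carbon bond forms, a carbon-carbon bond breaks, a carbon-carbon single bond becomes a double bond and a carbon-carbon double bond becomes a single bond; the other members are steps that start from one molecule, taken from two public data sets and computed anew, that share this pattern. For the class it counts which bonds change and which of them share an atom, nothing else in the molecule; no member has more than 10 non-hydrogen atoms. The reactant is a five-membered ring in which a double bond joins C5 and C2, each bearing one hydrogen; C5 is bonded to C3, and C2 to N4. C8-C3 breaks, which opens the ring between the carbon with the two methyl groups and the carbonyl carbon. C8-C2 forms, a new bond from that same carbon to the alkene carbon that bears the nitrogen. C3-C5 rises to a double bond, and C2-C5 drops to a single bond. The product holds a new three-membered ring of C8, C2 and N4, an aziridine. C2, a saturated ring carbon in the product, bears the new side chain of C5 and C3. C3 now belongs to a ketene group, with a double bond to C5 and one to its oxygen. The two barriers told here count from the minimum at the reactant end of the path; in this class one molecule passes through the saddle point; all at B3LYP-D3(BJ)/def2-SVP in the gas phase, the geometries and harmonic frequencies too. A barrier with zero-point energy is the electronic barrier plus the change in the energy that vibrations retain at absolute zero. This step's barrier: 84.7 kcal/mol in electronic energy, 81.0 kcal/mol with zero-point energy; the correction is -3.7 kcal/mol. 812 steps of the class are counted: their median correction is -2.6 kcal/mol, and four of five run from -3.5 kcal/mol to -1.4 kcal/mol; this step's correction lies under that range. With 2.6 kcal/mol taken off, the electronic barrier met the barrier with zero-point energy within 1.2 kcal/mol in at least four of five counted steps; the same serves for a further step of the class. What the median correction gives here, 82.1 kcal/mol, misses the computed 81.0 kcal/mol by 1.1 kcal/mol: inside the margin; the margin is the longer of that range's two sides from the median, so a step beyond the end nearer the median can still lie inside it.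

How often such an estimate holds was counted on some computed cases of the class; for further cases it may hold less often.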